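Which bonds change in the step `O=[C:5]=[CH:9]F.COCC[CH:6]=[O:1]>>COCC[C@@H:6]1[C@@H:9](F)[C:5](=O)[O:1]1`, and how high is its barrier?

The answer starts with the groups on the reacting atoms. In the ketene `O=[C:5]=[CH:9]F`, C5 is the central carbon: it has a double bond to its own unlabelled oxygen and a double bond to C9. C9 is the end carbon of this chain, and it bears one fluorine and one hydrogen. In the aldehyde `COCC[CH:6]=[O:1]`, C6 is the carbonyl carbon and O1 is its oxygen. C6 bears one hydrogen and a chain of two methylene groups that ends in a methoxy group. The ether oxygen of that chain carries no label, and two methylene groups separate it from C6.

Now the other side of the arrow. The product `COCC[C@@H:6]1[C@@H:9](F)[C:5](=O)[O:1]1` holds a four-membered ring, a lactone with one ring oxygen and three ring carbons. Reading round this ring by the labels, O1 is bonded to C5 and to C6, C6 is bonded to C9, and C9 is bonded to C5. C5 keeps its unlabelled oxygen as a carbonyl group outside the ring. C9 keeps its fluorine and its hydrogen. C6 keeps its hydrogen and the methoxyethyl chain.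

Comparing the two sides gives the bond changes. C9-C6 is a new bond, and C5-O1 is a new bond. C9-C5 drops to a single bond, and C6-O1 drops to a single bond. Two bonds form, no bond breaks outright, and no hydrogen changes its place. C6 and C9 are both stereocentres in the product as drawn.

That leaves the height of the barrier for this change.

Energies are electronic, at B3LYP-D3(BJ)/def2-SVP; the barrier is counted from the complex of the two partners; each number in a solvent rests on single points at the gas-phase geometries and is set against the gas phase; 0.5 kcal/mol or less counts as about the same.

For this step the calculation gives a barrier of 13.4 kcal/mol in the gas phase.

In the conductor-like model acetonitrile lowers the barrier by 1.5 kcal/mol and toluene lowers it by 0.7 kcal/mol.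

In SMD acetonitrile lowers the barrier by 2.1 kcal/mol and toluene lowers it by 1.1 kcal/mol.

The two continuum models part most for acetonitrile: SMD gives a barrier 0.6 kcal/mol lower than the conductor-like model.

By charge is meant the IAO charge.

As drawn, the labelled atoms are C5, the central ketene carbon, C9, the carbon bearing fluorine, C6, the aldehyde carbon, and O1, the aldehyde oxygen: C9-C6 and C5-O1 form, and C9-C5 and C6-O1 each drop to a single bond.

The labelled atoms bear about as much charge, whatever its sign, at the transition state as at the reactant end of the path.

Take 100 steps computed alike whose labelled atoms bear about as much charge, signs aside, at the transition state: acetonitrile in the conductor-like model lowers the barrier in 51 of them, leaves it about the same in 33 and raises it in 16; this step is among the 51 with the lower barrier; in SMD acetonitrile lowers this step's barrier.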